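`C[C:3](C)(C=[C:5]=[O:1])[CH:6]=O`

Look at the reactant with me before any number comes in: `C[C:3](C)([CH:6]=O)[CH:9]=[C:5]=O`. You see a carbon, C3, that carries two methyl groups, a formyl group through C6, and the carbon C9. C9 is doubly bonded to C5, and C5 is doubly bonded to an oxygen, called O1 where it takes part.

What do the three channels share? In each of them C3-C6 breaks, so the formyl group leaves C3. Where does it land? In channel 2, `C[C:3](C)([CH:6]=O)[CH:9]=[C:5]=O>>C[C:3](C)=[CH:9][C:5](=O)[CH:6]=O`, the new bond is C5-C6, and the product is an open chain. In channel 3, `C[C:3](C)(C=[C:5]=[O:1])[CH:6]=O>>C[C:3]1(C)C=[C:5]1[O:1][CH:6]=O`, C3-C5 forms and C6-O1 forms, so a ring of three carbons closes with a double bond inside it. In channel 1, `C[C:3](C)([CH:6]=O)[CH:9]=[C:5]=O>>C[C:3]1(C)[C:5](=O)[CH:9]1[CH:6]=O`, C3-C5 forms and C6-C9 forms, and the ring of three carbons holds a carbonyl carbon. In every channel the reacting atoms make a ring of four at the saddle point.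

What would you say from the drawings alone? The forecaster reasoned that channel 2 forces nothing into a small ring and gives a conjugated open product. It expected the two methyl groups to stabilise the developing alkene. The forecaster thought that channel 1 must close its ring while the formyl group shifts, and it expected the product's tension to be felt at the saddle point. The forecaster judged that a three-membered ring with a double bond inside would cost more again, and it thought that migration to oxygen through four centres would be awkward.

Now the saddle points, one picture each. For channel 2 the calculation gives 1.91 Å for C5-C6 and 1.98 Å for C3-C6 at the transition state of channel 2. For channel 3 it gives 1.75 Å for C3-C5 and 1.80 Å for C6-O1 and 2.22 Å for C3-C6 at the transition state of channel 3. For channel 1 it gives 1.63 Å for C3-C5 and 1.69 Å for C6-C9 and 1.68 Å for C3-C6 at the transition state of channel 1.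

How far has each bond come? A word on the measure: charges are IAO charges and bond orders are Wiberg bond orders in the IAO basis, at B3LYP-D3(BJ)/def2-SVP on the data set's geometries. In channel 3, C3-C6 is further along than C6-O1 at the transition state of channel 3. In channel 1, at the transition state of channel 1, C3-C6 is less advanced than C3-C5, and C6-C9 is further along than C3-C6 at the transition state of channel 1. On the position of the saddle points, the transition state is central in all three channels.

How high are the barriers? The convention comes before the values: barriers are counted from the reactant as the data set optimised it on its own; unless something else is named they are given in electronic energy, in the gas phase, at B3LYP-D3/TZVP. The energies are the RGD1 data set's own, at B3LYP-D3/TZVP; the set assigned each saddle point to its reaction with a trained classifier and reports no path followed from any of them at a DFT level; bond orders and charges are ours, at B3LYP-D3(BJ)/def2-SVP on the data set's geometries. On the ranking of the three, the blind forecast that the barriers would rise in the order channel 2, channel 1 and channel 3 holds: in rising order of the barrier in electronic energy at B3LYP-D3/TZVP in the gas phase (above the reactant as the data set optimised it on its own): channel 2, 62.5 kcal/mol; channel 1, 68.1 kcal/mol; channel 3, 78.5 kcal/mol. According to the calculation, channel 2 is favoured over channel 1, of the channels that the data set holds from this reactant. For the gap between these two, the calculation finds that the barrier in electronic energy at B3LYP-D3/TZVP in the gas phase (above the reactant as the data set optimised it on its own) of channel 2 lies 5.6 kcal/mol below that of channel 1.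

Does the reaction energy go along with the barrier here? Among the three channels, the reaction energy rises with the barrier in electronic energy at B3LYP-D3/TZVP in the gas phase.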